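`CC(C)O[C:1]1=[C:7](C)[CH2:8][S:6](=O)(=O)[CH2:9]1>>CC(C)O[C:1]([C:7](C)=[CH2:8])=[CH2:9].O=[S:6]=O`

`C[C:7]1=[C:1](F)[CH2:9][S:6](=O)(=O)[CH2:8]1>>C[C:7]([C:1](F)=[CH2:9])=[CH2:8].O=[S:6]=O`

Read from left to right, both reactions drawn here are of one class: each is a cheletropic loss of sulfur dioxide from a 3-sulfolene to a diene.

Same in both, the isopropoxy member and the fluoro member: the reactant is a five-membered ring of four carbons and one sulfur, and the sulfur carries two oxo oxygens. Around the ring, S6 is bonded to the methylene carbons C8 and C9, C8 is bonded to C7, C9 is bonded to C1, and C1 and C7 share the ring's one carbon-carbon double bond. C7 carries a methyl group in both members. The bond changes are shared as well. C9-S6 breaks and C8-S6 breaks, and no bond forms between atoms that were unbonded in the reactant. C9-C1 rises to a double bond, C7-C8 rises to a double bond, and C1-C7 drops to a single bond. The one group that differs sits on C1: an isopropoxy group, attached through its oxygen, in the isopropoxy member, and a fluorine atom in the fluoro member. That puts it on an alkene carbon of the ring, directly next to C9, one end of a breaking bond. The products are sulfur dioxide, holding S6, and an open-chain diene whose methylene ends are C8 and C9.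

The kind of energy and the medium stay the same throughout: electronic energy, in the gas phase; at 1.0 kcal/mol or less a gap counts as too close to call; both members' barriers are counted from the reactant at its lowest located minimum; both levels use one set of geometries, optimised at B3LYP-D3(BJ)/def2-SVP.

At B3LYP-D3(BJ)/def2-SVP one finds a barrier of 18.0 kcal/mol for the isopropoxy member and of 20.0 kcal/mol for the fluoro member; between the two lies a gap of 2.0 kcal/mol, the isopropoxy member being the lower.

The isopropoxy member's barrier stands at 23.2 kcal/mol and the fluoro member's at 25.7 kcal/mol at B3LYP-D3(BJ)/def2-TZVP: the isopropoxy member has the lower barrier, by 2.5 kcal/mol.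

Set against B3LYP-D3(BJ)/def2-SVP, B3LYP-D3(BJ)/def2-TZVP moves the isopropoxy member's barrier by +5.2 kcal/mol and the fluoro member's by +5.7 kcal/mol; the gap between the two, counted as the fluoro member's barrier less the isopropoxy member's, changes from +2.0 kcal/mol to +2.5 kcal/mol, by 0.5 kcal/mol.

Among 438 counted pairs that 294 reactions of the class form, the sizes of the moves have these medians: 4.9 kcal/mol for a barrier, 0.5 kcal/mol for a gap; for eight of ten gaps the move is 1.2 kcal/mol or less; 266 of the pairs have a gap that is called at B3LYP-D3(BJ)/def2-SVP: at B3LYP-D3(BJ)/def2-TZVP the order is kept in 223 of these, turned round in none and too close to call in 43; this pair is one of those counted.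

If a further pair of this class is in question, the gap at B3LYP-D3(BJ)/def2-TZVP is usually found within 1.2 kcal/mol of the gap at B3LYP-D3(BJ)/def2-SVP; against a gap's 0.5 kcal/mol, a barrier's own median move is 4.9 kcal/mol: twice as much or more; what is counted is what the change of level does to a pair's gap, not the error of either level.

The gap of this pair moves by 0.5 kcal/mol, which lies within the 1.2 kcal/mol that covers eight cases of ten; the isopropoxy member has the lower barrier at B3LYP-D3(BJ)/def2-SVP and at B3LYP-D3(BJ)/def2-TZVP alike: the order holds.

How often such an estimate holds was counted on some computed cases of the class; for further cases it may hold less often.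

The barriers are better taken from ωB97M-V/def2-TZVP, which on the same geometries gives 31.7 kcal/mol for the isopropoxy member and 33.9 kcal/mol for the fluoro member.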